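Bonds to make, bonds to break. The step as drawn is `C[C:8]#[N+:6][N-:9]/[CH:7]=[N:3]/c1ccccc1Cl>>C[c:8]1[n:6][n:9][cH:7][n:3]1-c1ccccc1Cl`. C8-N3 has to form, and that is the one new bond. No bond has to break. I draw the product ring with alternating bonds. Then C7-N3 drops to a single bond and N9-C7 gains double-bond character. C8-N6 starts as a triple bond and ends as a ring bond. The step drawn here, read from left to right, is a ring closure of an N-imidoyl nitrile imine to a 4H-1,2,4-triazole.

What sits on the reacting atoms? C8 carries a methyl group. N3 carries the aryl ring with its ortho chlorine. C7 carries one hydrogen. N6 has the formal plus charge and N9 the formal minus. The chain runs C8, N6, N9, C7, N3, so joining its two ends closes a ring. The product ring has five atoms.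

Now I fix my scale. Charges are IAO charges and bond orders are Wiberg bond orders in the IAO basis, at B3LYP-D3(BJ)/def2-SVP. I have three questions. How close are C8 and N3 at the saddle point? How far has each bond moved there? How do the charges at the two ends of the new bond respond?

Distance comes next. The transition state has a C8-N3 distance of 2.45 Å at the transition state. The closed ring has a C8-N3 distance of 1.38 Å at the product end of the path.

On to the bonds. C8-N3 stands at 11% of its change in bond order at the transition state, with a C8-N3 bond order of 0.18. The same structure carries an N9-C7 bond order of 1.29, a C8-N6 bond order of 2.30 and a C7-N3 bond order of 1.60. Where on the path does that place the saddle point? The transition state is early. What about the shape of the path? Along the path the bonds change in one stage.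

I take the charges one atom at a time. The path runs from C8 with a charge of 0.11 e at the reactant end of the path to C8 with a charge of 0.19 e at the transition state. At the other end of the new bond, it runs from N3 with a charge of -0.35 e at the reactant end of the path to N3 with a charge of -0.35 e at the transition state.

Now the height. Unless something else is named, an energy here is an electronic energy at ωB97M-V/def2-TZVP on geometries from B3LYP-D3(BJ)/def2-SVP in the gas phase and a barrier is counted from the minimum at the reactant end of the path. The calculation gives a 3.2 kcal/mol barrier at ωB97M-V/def2-TZVP//B3LYP-D3(BJ)/def2-SVP in the gas phase, in electronic energy, above the minimum at the reactant end of the path. What happens once a continuum surrounds the molecule? Going from the gas phase to the SMD (solvation model based on density) continuum model of acetonitrile at B3LYP-D3(BJ)/def2-SVP, in electronic energy, raises the barrier, counted from the reactant at its lowest located minimum, by 2.3 kcal/mol. Last question: where does the step end? The step closes with a reaction energy of -56.0 kcal/mol at ωB97M-V/def2-TZVP//B3LYP-D3(BJ)/def2-SVP in the gas phase, in electronic energy, between the minima at the two ends of the path.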